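Which bonds does this step make and which does it lose, between which atoms, and what stands at those atoms on each side?

In `[N-:7]=[N+:2]=[O:3].COC(=O)CC[C:6]#[CH:9]>>COC(=O)CC[c:6]1[n:7][n:2][o:3][cH:9]1`, C6 of the alkyne bears a chain of two methylene groups capped by a methyl ester group, C9 bears one hydrogen, and the three atoms of the other molecule run N7, N2, O3, with the formal negative charge on N7 and the formal positive charge on N2.

The step drawn here, read from left to right, is a 1,3-dipolar cycloaddition of nitrous oxide to an alkyne.

The nitrous oxide `[N-:7]=[N+:2]=[O:3]` has N2 doubly bonded to both N7 and O3. The alkyne `COC(=O)CC[C:6]#[CH:9]` is a terminal one, with a triple bond between C6 and C9. The right side holds one molecule, `COC(=O)CC[c:6]1[n:7][n:2][o:3][cH:9]1`, an oxadiazole: a five-membered ring of one oxygen, two nitrogens and two carbons, with no formal charge. Two bonds are new on the product side: O3-C9 closes on the hydrogen-bearing carbon, and N7-C6 forms at the carbon that bears the chain. Gone are the triple bond between C6 and C9 and the two double bonds at N2; in their place the product has ring bonds between the same atoms.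

All energies are electronic energies in the gas phase; each reaction energy is taken between the separate, relaxed molecules of the two sides; the geometries come from B3LYP-D3(BJ)/def2-SVP and stay the same at both levels.

At B3LYP/def2-SVP this step's reaction energy is -41.9 kcal/mol; at B3LYP-D3(BJ)/def2-SVP it is -46.6 kcal/mol, a shift of -4.7 kcal/mol.

Among the 119 steps counted for this class, the shift has a median of -4.3 kcal/mol, eight of ten from -6.0 kcal/mol to -3.9 kcal/mol; this step is among those counted and lies inside that span.

On a further step of the class, the class's rule gives that step's reaction energy at B3LYP-D3(BJ)/def2-SVP as the one at B3LYP/def2-SVP less 4.3 kcal/mol; 1.7 kcal/mol is the margin (how far that span reaches from its median); it is the shift's spread that the margin measures: how near either level comes to the true value is another matter.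

For this step the rule yields -41.9 kcal/mol less 4.3 kcal/mol, that is -46.2 kcal/mol, against -46.6 kcal/mol at B3LYP-D3(BJ)/def2-SVP, 0.4 kcal/mol away, inside the margin; without the median shift the two values lie 4.7 kcal/mol apart.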